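I start with what is drawn. In `Fc1ccc([N:7]=[N+:5]=[N-:3])cc1` the aryl ring with its para fluorine hangs on N7, N5 is the middle nitrogen, and N3 is the terminal nitrogen. In `COC[C:9]#[CH:1]` the methoxymethyl group sits on C9, and C1 carries a hydrogen. The two ends of the azide differ, and so do the two ends of the triple bond. I count two ways to lay one molecule across the other.

One way is `Fc1ccc([N:7]=[N+:5]=[N-:3])cc1.COC[C:9]#[CH:1]>>COC[c:9]1[n:7](-c2ccc(F)cc2)[n:5][n:3][cH:1]1`. Here N7-C9 forms and N3-C1 forms. C9 brings its methoxymethyl group to the nitrogen that holds the aryl ring. In this product the two groups stand on neighbouring ring atoms. I name this the substituted carbon at substituted nitrogen path.

The other way is `Fc1ccc([N:7]=[N+:5]=[N-:3])cc1.COC[C:9]#[CH:1]>>COC[c:9]1[n:3][n:5][n:7](-c2ccc(F)cc2)[cH:1]1`. Here N7-C1 forms and N3-C9 forms. C9 now goes to the terminal nitrogen, and C1 with its hydrogen goes to the nitrogen that holds the aryl ring. In this product C1 lies between the two groups. I name this the substituted carbon at terminal nitrogen path. Either way two new bonds form. Either way the product has a five-membered ring of three nitrogens and two carbons.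

Before I touch any number, I set down what a blind forecaster reasoned from these structures. The forecaster reasoned that the methoxymethyl group would polarise the triple bond only slightly. The forecaster thought that C1 would be the slightly more nucleophilic end and C9 the more electrophilic end. The forecaster assumed that N7 would be the more nucleophilic azide end and N3 the more electrophilic one. The forecaster reasoned that the substituted carbon at substituted nitrogen path would pair C1 with N3 and that this pairing would bring a weak electronic preference. The forecaster expected that the same path would bring the methoxymethyl group beside the aryl ring at N7 and twist that ring. The forecaster judged that C1 beside the aryl ring would cost nothing. The forecaster expected that the twisting cost would outweigh the weak electronic preference. The forecaster expected that the substituted carbon at terminal nitrogen path would have the lower barrier by a small margin.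

What follows is electronic energy at ωB97M-V/def2-TZVP on geometries from B3LYP-D3(BJ)/def2-SVP in the gas phase, with each barrier counted from the separated molecules, wherever nothing else is named. The blind forecast that the substituted carbon at terminal nitrogen path would have the lower barrier does not hold: the barrier in electronic energy above the separated molecules at ωB97M-V/def2-TZVP//B3LYP-D3(BJ)/def2-SVP in the gas phase on the substituted carbon at terminal nitrogen path, 18.7 kcal/mol, is higher than that on the substituted carbon at substituted nitrogen path, 17.4 kcal/mol. On the size of the gap: the blind forecast of 1.3 kcal/mol for the gap by which the substituted carbon at terminal nitrogen path would lie below the other, both barriers taken in electronic energy above the separated molecules at ωB97M-V/def2-TZVP//B3LYP-D3(BJ)/def2-SVP in the gas phase, came out 2.6 kcal/mol too large.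

I now put the two saddle points side by side. The barrier in electronic energy above the separated molecules at ωB97M-V/def2-TZVP//B3LYP-D3(BJ)/def2-SVP in the gas phase of the substituted carbon at substituted nitrogen path lies 1.3 kcal/mol below that of the substituted carbon at terminal nitrogen path. The substituted carbon at substituted nitrogen path is favoured over the substituted carbon at terminal nitrogen path, of the paths computed.

Next I ask what these two saddle points look like. I take the geometry and then the charges. The bond orders are of Wiberg's kind, in the IAO basis and the charges are IAO charges, at B3LYP-D3(BJ)/def2-SVP. How far has each path come? The transition state is early in both paths.

I go to the forming bonds, one path at a time. N7-C9 at the transition state of the substituted carbon at substituted nitrogen path, 2.26 Å, is longer than N3-C1, 2.10 Å. I note that and turn to the other path. N3-C9 at the transition state of the substituted carbon at terminal nitrogen path, 2.16 Å, is shorter than N7-C1, 2.21 Å. How do those two bonds compare in progress there? N3-C9 and N7-C1 are about equally far along at the transition state of the substituted carbon at terminal nitrogen path.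

Now the alkyne carbons. The saddle point with C9 at N7 has C9 with a charge of -0.03 e at the transition state of the substituted carbon at substituted nitrogen path and C1 with a charge of -0.21 e. The saddle point with C9 at N3 has C9 with a charge of -0.05 e at the transition state of the substituted carbon at terminal nitrogen path and C1 with a charge of -0.19 e. At the azide ends, the two paths are about the same in the charge on N7 and the charge on N3, all at the transition state.

I move on to the products. The reaction energy in electronic energy between the separate, relaxed molecules of the two sides at ωB97M-V/def2-TZVP//B3LYP-D3(BJ)/def2-SVP in the gas phase on the substituted carbon at terminal nitrogen path, -73.3 kcal/mol, and that on the substituted carbon at substituted nitrogen path, -74.1 kcal/mol, are about the same.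

One further pair of barriers remains. The barrier in electronic energy above the separated molecules at B3LYP-D3(BJ)/def2-SVP in the gas phase on the substituted carbon at substituted nitrogen path, 10.1 kcal/mol, is lower than that on the substituted carbon at terminal nitrogen path, 12.9 kcal/mol.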